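Every bond survives this step, and the molecule begins and ends with the same drawing: `COc1c[c:2]([O:7]C)[c:5](-[c:1]2[c:6]([OH:4])c(=O)c3ccc(O)c(CN4CCCC4)c3[o:9]2)[cH:3]c1`. The pyrrolidine arm and the fused ring system keep their places, and the moving part is C1-C5, which joins the dimethoxyphenyl ring to the pyranone ring. What happens here is a turn about the bond linking two aromatic rings, by way of the flat form. The drawing alone fixes which atoms must pass each other. Both geometries and energies were computed with a neural network potential named OrbMol v2. Around C1-C5, C2 bears a methoxy group, C3 bears a hydrogen, C6 bears a hydroxy group and O9 is bare. Going through the plane brings C6 past C3 and O9 past C2.

The forecaster, shown only the drawing and the motion, began from the bond itself and judged that the electron-rich aryl ring donates into the electron-poor pyranone, a conjugation that favours flatness. In the flat form it placed H3 beside the hydroxyl oxygen O4, a tolerable and even mildly attractive contact, with the hydroxyl hydrogen left pointing at the neighbouring carbonyl. It located the real strain on the other edge, where the methoxy oxygen O7 is forced against the ring oxygen O9 and lone-pair-rich atoms repel, while the methyl of that group points away and a small opening of the exocyclic angles relieves part of the contact. It concluded that the ring would leave the plane only moderately, a perpendicular geometry giving up too much conjugation, and that the ortho methoxy group would add a little to the twist of the unsubstituted parent. It read the barrier as the cost of pressing O7 against O9, offset by regained conjugation and the contact between H3 and O4. Its verdict was a small barrier, the path being short and the strain electrostatic rather than a hard clash, with the distant pyrrolidine arm playing no part.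

The potential was built to copy ωB97M-V/def2-TZVPD. The calculation followed the ring through the plane from the starting form to the final form. Counting starts at the first minimum, in gas-phase electronic energy. The path crosses a barrier of 3.8 kcal/mol. The path was traced from a single starting conformer. The end lies at 0.3 kcal/mol against the start, which counts as level. The angle between the two ring planes is about 50° in the starting form, 2° at the top of the barrier and about 45° in the final form. On the twist at the start the forecaster gave 40°, which is about 10° too narrow. At the top of the barrier the dihedral angle C6-C1-C5-C2 comes to 178°. At the top of the barrier, where C6 meets C3, O4···H3 is down to 2.01 Å. At the top of the barrier, where O9 meets C2, O9···O7 is down to 2.53 Å. C1-C5 comes to 1.48 Å at the top of the barrier, against 1.47 Å in the starting form and 1.47 Å in the final form. In the starting form the angle C1-C5-C3 is 120°, at the top of the barrier 119°, in the final form 120°. The guess of 3.0 kcal/mol for the barrier proved 0.8 kcal/mol too low. The passage with C6 facing C2 was not computed.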